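`C[C@:2]1(Cl)[CH:5]=[CH:9][O:8]1`

A methyl group and a chlorine atom sit on C2, the carbon bonded to O8. Next to it stands C5, which carries one hydrogen and a double bond to C9, and C9, which carries one hydrogen too, is bonded to O8 as well. The reactant is a ring of four atoms: three carbons and one oxygen.

What becomes of this ring? The reaction as drawn is `C[C@:2]1(Cl)[CH:5]=[CH:9][O:8]1>>C/[C:2](Cl)=[CH:5]\[CH:9]=[O:8]`.

Which bonds change? O8-C2 breaks. O8-C9 rises to a double bond. C5-C2 rises to a double bond. C9-C5 drops to a single bond. The chlorine atom and the methyl group stay where they are, on C2.

The step drawn here, read from left to right, is a four-electron ring opening of a 2H-oxete.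

How high is the saddle point on the way from ring to open chain, how does that height depend on the kind of energy quoted, and where does the step end relative to the reactant? The height comes first, and it needs a convention. What follows is electronic energy at ωB97M-V/def2-TZVP on geometries from B3LYP-D3(BJ)/def2-SVP in the gas phase wherever nothing else is named, with each barrier counted from the reactant at its lowest located minimum. The calculation finds a barrier of 24.5 kcal/mol in electronic energy above the reactant at its lowest located minimum at ωB97M-V/def2-TZVP//B3LYP-D3(BJ)/def2-SVP in the gas phase.

What happens to this number once the vibrational ground state enters? The step then shows a barrier of 23.2 kcal/mol in electronic energy with zero-point energy above the reactant at its lowest located minimum at ωB97M-V/def2-TZVP//B3LYP-D3(BJ)/def2-SVP in the gas phase.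

What about thermal terms? Next in line comes a barrier of 23.2 kcal/mol in enthalpy above the reactant at its lowest located minimum at ωB97M-V/def2-TZVP//B3LYP-D3(BJ)/def2-SVP in the gas phase. With entropy in the count, the step has a barrier of 23.2 kcal/mol in free energy (harmonic, 1 atm) above the reactant at its lowest located minimum at ωB97M-V/def2-TZVP//B3LYP-D3(BJ)/def2-SVP in the gas phase.

Does the handling of soft vibrations matter? The treatment of low modes after Grimme places each vibration's entropy between that of a harmonic oscillator and that of a free rotor, nearer the rotor the softer the vibration, and it leaves zero-point energy and enthalpy harmonic. That treatment yields a barrier of 23.2 kcal/mol in free energy (low modes after Grimme, 1 atm) above the reactant at its lowest located minimum at ωB97M-V/def2-TZVP//B3LYP-D3(BJ)/def2-SVP in the gas phase.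

The last question on the kind of energy concerns the standard state. With all modes harmonic, the computed value is a barrier of 23.2 kcal/mol in free energy (harmonic, 1 M) above the reactant at its lowest located minimum at ωB97M-V/def2-TZVP//B3LYP-D3(BJ)/def2-SVP in the gas phase. The Grimme treatment gives a barrier of 23.2 kcal/mol in free energy (low modes after Grimme, 1 M) above the reactant at its lowest located minimum at ωB97M-V/def2-TZVP//B3LYP-D3(BJ)/def2-SVP in the gas phase.

Where does the step lead? The step has a reaction energy in electronic energy between the minima at the two ends of the path at ωB97M-V/def2-TZVP//B3LYP-D3(BJ)/def2-SVP in the gas phase that comes to -23.3 kcal/mol. The path has a reaction energy in electronic energy between the minima at the two ends of the path at B3LYP-D3(BJ)/def2-SVP in the gas phase that comes to -29.5 kcal/mol.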